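The forecaster saw the structures, the bonds that change, the level and the medium; it saw no energy, no length, no bond order and no orbital energy from the calculation. The reaction as drawn is `N#CC/[CH:4]=[S+:1]/[O-:7].C[C:3]#[C:6]Br>>C[C:3]1=[C:6](Br)[O:7][S:1][C@H:4]1CC#N`. The step drawn here, read from left to right, is a 1,3-dipolar cycloaddition of a sulfine (a thiocarbonyl oxide) to an alkyne. Partner A is `N#CC/[CH:4]=[S+:1]/[O-:7]`, which bears S1, C4 and O7, and partner B is `C[C:3]#[C:6]Br`, which bears C3 and C6. In partner A, S1 carries the formal positive charge and O7 the formal negative charge. S1 is joined to C4 by a double bond and to O7 by a single bond, and C4 bears a hydrogen and the cyanomethyl group. In partner B, a triple bond joins C3, which bears the methyl group, to C6, which bears the bromine. Two bonds form, C4-C3 and O7-C6. The product `C[C:3]1=[C:6](Br)[O:7][S:1][C@H:4]1CC#N` contains a five-membered ring that runs through S1, O7, C6, C3 and C4. In that ring C3 and C6 are joined by a double bond, and C4-S1 drops to a single bond. C4 is a stereocentre in the product.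

The forecaster reasoned that the two new bonds would form out of step. It reasoned, probably mistakenly, that C4 should be the nucleophilic end of the dipole, since O7 would release its formal negative charge reluctantly; in a sulfine that end is usually the oxygen. The forecaster thought that carbon-to-carbon bonding would be the more mature interaction in a transition state of this kind. The bromine on C6 was expected to make that carbon the more electrophilic site toward O7. The forecaster concluded that C4-C3 would be the shorter of the two contacts at the saddle point and that O7-C6 would lag behind it. The forecaster reasoned that the stiffness of the alkyne and the moderate strength of the sulfine as a dipole should set the height of the barrier. The forecaster pictured a ring only partly organized at the saddle point, with an alkyne that would still be nearly linear. It concluded that the geometry would lie neither close to the reactants nor near the product, and that the transition state would be central.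

Now the calculation. At the transition state the reacting atoms form a ring of five atoms. Along the path the bonds change in one stage. How long are the two new contacts at that point? The calculation sets a C4-C3 distance of 1.52 Å at the product end of the path against a C4-C3 distance of 2.28 Å at the transition state. The forecast of 2.20 Å for C4-C3 is 0.08 Å shorter than the calculated value and counts as a hit. On the oxygen side, the optimised structure pairs an O7-C6 distance of 1.35 Å at the product end of the path with an O7-C6 distance of 2.20 Å at the transition state. The forecast of 2.45 Å for O7-C6 is 0.25 Å longer than the calculated value. The forecast that C4-C3 would be the shorter contact at the saddle point does not hold: O7-C6 is the shorter one.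

How high is the climb to this structure? The level is ωB97M-V/def2-TZVP//B3LYP-D3(BJ)/def2-SVP in the gas phase and the energies are given in electronic energy, unless something else is named; a barrier is counted from the separated molecules. Bringing the two molecules into their transition-state shapes has a price. The electronic distortion energy of partner A at B3LYP-D3(BJ)/def2-SVP in the gas phase, 11.0 kcal/mol, is smaller than that of partner B, 12.9 kcal/mol. Against this stands an electronic interaction energy of -10.6 kcal/mol between the two distorted partners at the transition state at B3LYP-D3(BJ)/def2-SVP in the gas phase. Which pair of frontier orbitals lies closer? The gap from the HOMO of partner B to the LUMO of partner A at B3LYP-D3(BJ)/def2-SVP, 4.3 eV, is smaller than the gap from the HOMO of partner A to the LUMO of partner B at B3LYP-D3(BJ)/def2-SVP, 7.6 eV. By bond order is meant the Wiberg bond order in the IAO basis, by charge the IAO charge, at B3LYP-D3(BJ)/def2-SVP. Electron flow between the partners is given by the charges: partner B has given up 0.04 e of charge at the transition state, and partner A has taken up 0.04 e of charge at the transition state. For the barrier itself, the calculation gives a barrier in electronic energy above the separated molecules at B3LYP-D3(BJ)/def2-SVP in the gas phase that comes to 13.2 kcal/mol. The home value is a barrier in electronic energy above the separated molecules at ωB97M-V/def2-TZVP//B3LYP-D3(BJ)/def2-SVP in the gas phase that comes to 23.5 kcal/mol. The blind forecast of 18.0 kcal/mol for the barrier in electronic energy above the separated molecules at ωB97M-V/def2-TZVP//B3LYP-D3(BJ)/def2-SVP in the gas phase lies 5.5 kcal/mol under the calculated value. Past the saddle point lies a reaction energy in electronic energy between the separate, relaxed molecules of the two sides at ωB97M-V/def2-TZVP//B3LYP-D3(BJ)/def2-SVP in the gas phase that comes to -57.8 kcal/mol.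

How far have the bonds come at the saddle point? The bond order of C4-C3 at the transition state, 0.31, and that of O7-C6, 0.26, are about the same. Within the remaining ring bonds the calculation has a bond order of 1.36 for C4-S1 at the transition state, a bond order of 2.41 for C3-C6 and a bond order of 1.18 for S1-O7. C4-C3 has covered 31% of the way to its product bond order, and O7-C6 has covered 24% of the way to its product bond order. The structure has a synchronicity of 0.87 at the transition state. The two forming bonds have made 28% of their change in bond order on average at the transition state. The blind forecast that the transition state would be central does not hold: the saddle point is early.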